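A: The forecaster saw the two drawn structures, the list of changing bonds, the method and the medium. It saw no number from the calculation.

B: Then let us read the structures ourselves. The reactant is `[H]/N=[C:6](C/[CH:7]=[C:8](\C)O)\[C:2](N)=N/[H]`, the product `[H]/N=[C:6]1/C[C@@H:7]1[C@@:8](C)(O)/[C:2](N)=N\[H]`.

A: In the reactant C2 is bonded to C6, and a methylene group joins C6 to C7. In the product C2-C6 is broken. C2-C8 is a new bond. C6-C7 closes a three-membered ring made of C6, C7 and the methylene carbon. C8 carries a methyl and a hydroxyl group on both sides. The four reacting atoms form a ring of four at the saddle point.

B: How did the forecaster get from there to a barrier?

A: The forecaster reasoned that the breaking bond joins two unsaturated carbons in a conjugated array, so it should be strong. It expected the closing of a small ring and the making of a quaternary carbon to add to the cost. The forecaster thought that the hydroxyl group and the nitrogens could soften that cost somewhat. It therefore expected a demanding barrier.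

B: And the geometry?

A: The forecaster expected the product to lie above the reactant, so the transition state should be late. It guessed that the ring bond would be the shorter of the two forming contacts, and that the other would be somewhat longer.

B: Now the calculation. What are the lengths at the saddle point?

A: The calculation gives 2.25 Å for C2-C8 and 1.54 Å for C6-C7 and 2.02 Å for C2-C6 at the transition state.

B: Lengths alone do not say how much of each bond is there. What do bond orders mean here?

A: On the definitions: the charges are IAO charges and the bond orders are of Wiberg's kind, in the IAO basis, at B3LYP-D3(BJ)/def2-SVP on the data set's geometries. With these the calculation gives a bond order of 0.80 for C6-C7 at the transition state and a bond order of 0.30 for C2-C8. The breaking bond shows a bond order of 0.41 for C2-C6.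

B: And as shares of the change in each bond?

A: On the ring bond: C6-C7 has made 86% of its change in bond order. On the other new bond: C2-C8 has made 32% of its change in bond order. On the breaking one: C2-C6 has made 57% of its change in bond order. On the mean: the three forming and breaking bonds have made 58% of their change in bond order on average.

B: Before any energy, the convention.

A: On the energies: barriers are counted from the reactant as the data set optimised it on its own; unless something else is named they are given in electronic energy, in the gas phase, at B3LYP-D3/TZVP. Bond orders and charges are ours, at B3LYP-D3(BJ)/def2-SVP on the geometries of the RGD1 data set; the energies are that set's own, at B3LYP-D3/TZVP; the set assigned the saddle point to this reaction with a trained classifier, and it reports no path followed from it at a DFT level. The calculation gives a barrier of 91.5 kcal/mol in electronic energy at B3LYP-D3/TZVP in the gas phase (above the reactant as the data set optimised it on its own).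

B: And the two sides against each other?

A: The calculation gives a reaction energy of 23.2 kcal/mol in electronic energy at B3LYP-D3/TZVP in the gas phase (between the molecules of the two sides, each as the data set optimised it on its own). For the back reaction it gives a reverse barrier of 68.3 kcal/mol in electronic energy at B3LYP-D3/TZVP in the gas phase (above the product as the data set optimised it on its own).

B: Then the verdicts, item by item. The barrier?

A: On the barrier: the blind forecast of 55.0 kcal/mol for the barrier in electronic energy at B3LYP-D3/TZVP in the gas phase (above the reactant as the data set optimised it on its own) lies 36.5 kcal/mol under the calculated value.

B: The position of the saddle point?

A: On the position: the blind forecast that the transition state would be late does not hold: the saddle point is central.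

B: The two forming contacts?

A: On C2-C8: the blind forecast of 2.25 Å for C2-C8 at the transition state is exactly the calculated value and counts as a hit. On C6-C7: the forecast of 2.10 Å for C6-C7 is 0.56 Å longer than the calculated value.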